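`[H]/N=[N:9]/C=[C:2](N)\[C:5](N)=N/[H]>>[H]/N=[C:5](/N)[N:9]([NH-])C=[C:2]=[NH2+]` Of the bond between the amidine carbon and the amino-bearing alkene carbon and the new bond from that amidine carbon to the inner diazene nitrogen, which has come furthest in its change of bond order at the transition state?

The reactant `[H]/N=[N:9]/C=[C:2](N)\[C:5](N)=N/[H]` is a chain of a diazene group, an amino-bearing alkene and an amidine group; in the product `[H]/N=[C:5](/N)[N:9]([NH-])C=[C:2]=[NH2+]` the amidine group sits on nitrogen. The bond C5-N9 forms and the bond C5-C2 breaks.

The Wiberg bond orders (IAO basis, at B3LYP-D3(BJ)/def2-SVP) of the bonds that change, each at the reactant end of the path, at the transition state and at the product end: C5-N9 0.00, 0.65, 0.85; C5-C2 0.98, 0.39, 0.00. C5 is the amidine carbon, which keeps its amino and imino nitrogens on both sides of the drawing, and among the bonds that form or break the one furthest along at the transition state is C5-N9, which forms, at 77% of its change in bond order; the one least far along is C5-C2, which breaks, at 60%. A synchronicity of 1 would mean that the bonds that form or break (C5-N9 and C5-C2) have all gone through the same share of their change in bond order at the transition state; it is 0.87.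

Again reactant end, transition state, product end of the path: the labelled atoms' IAO charges, at B3LYP-D3(BJ)/def2-SVP, in e: C2 0.12, -0.06, -0.21; C5 0.25, 0.32, 0.33; N9 -0.13, 0.12, 0.15. C2 is the alkene carbon that bears the amino group and is drawn in the product as the central carbon of a cumulated iminium unit at the end of the carbon chain; among the labelled atoms C2 has become more negative by 0.18 e on the way to the transition state, more than any other. N9 is the diazene nitrogen attached to the alkene, drawn in the product with three single bonds, one of them to the formally anionic nitrogen, and on the way to the transition state N9 has become more positive by 0.25 e: the largest such shift among the labelled atoms. Most of the shift in charge on the labelled atoms is done by the transition state.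

For the migration of the amidine group from C2 to N9 the calculation gives a barrier in electronic energy above the minimum at the reactant end of the path at ωB97M-V/def2-TZVP//B3LYP-D3(BJ)/def2-SVP in the gas phase that comes to 63.6 kcal/mol.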